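`O=[C:8]=[CH:7]Cl.Clc1ccccc1[CH:6]=[O:2]>>O=[C:8]1[C@@H:7](Cl)[C@@H:6](c2ccccc2Cl)[O:2]1`

`O=[C:8]=[CH:7]F.Clc1ccccc1[CH:6]=[O:2]>>O=[C:8]1[C@H:7](F)[C@H:6](c2ccccc2Cl)[O:2]1`

Read from left to right, both reactions drawn here are of one class: each is a [2+2] cycloaddition of a ketene with a carbonyl compound to a beta-lactone.

Same in both the chloro member and the fluoro member: the aldehyde partner, `[O:2]=[CH:6]c1ccccc1Cl`, a benzaldehyde with a chlorine on the ring carbon next to the one carrying the formyl group. C6 is the formyl carbon and O2 its oxygen. That ring chlorine is a spectator, with no bond change at its carbon. The other partner is a ketene in both: C8 is the central carbon, with its terminal oxygen, and C7 is the end carbon, carrying one hydrogen and one halogen.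

Bond changes, same for both members: C7-C6 forms, joining the ketene's end carbon to the formyl carbon, and C8-O2 forms, joining the ketene's central carbon to the formyl oxygen. C7-C8 drops to a single bond, and C6-O2 drops to a single bond. No atom leaves; everything from both partners ends up in the product.

The one changed group is the halogen on C7: chlorine in the chloro member, fluorine in the fluoro member. It sits directly on an atom that gains a bond, and next to C8.

Each product is a beta-lactone, with a four-membered ring of three carbons and one oxygen. In it, C8 keeps its carbonyl oxygen, C7 carries the halogen and a hydrogen, and C6 carries the chlorophenyl ring and a hydrogen.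

Both members' barriers are counted from the separated molecules; every barrier below is an electronic energy in the gas phase; at 1.0 kcal/mol or less a gap counts as too close to call; no structure is optimised anew for either level: the geometries are those of B3LYP-D3(BJ)/def2-SVP.

At M06-2X/def2-TZVP, the chloro member has a barrier of 17.3 kcal/mol and the fluoro member one of 12.0 kcal/mol; between the two lies a gap of 5.3 kcal/mol, the fluoro member being the lower.

The chloro member comes to a barrier of 17.0 kcal/mol at ωB97M-V/def2-TZVP, the fluoro member to one of 11.4 kcal/mol: the fluoro member has the lower barrier, by 5.6 kcal/mol.

The barriers move by -0.3 kcal/mol for the chloro member and by -0.6 kcal/mol for the fluoro member between M06-2X/def2-TZVP and ωB97M-V/def2-TZVP; the fluoro member's barrier less the chloro member's makes a gap of -5.3 kcal/mol before the change and of -5.6 kcal/mol after, a move of 0.3 kcal/mol.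

With 461 pairs of 357 reactions of this class counted, a single barrier moves by a median of 1.0 kcal/mol, the gap of a pair by a median of 0.2 kcal/mol, signs left aside; eight of ten gaps stay within 0.6 kcal/mol; the order that is called at M06-2X/def2-TZVP, in 335 pairs, stands at ωB97M-V/def2-TZVP in 322, is turned round in none and is too close to call in 13; this pair is among those counted.

When a further pair of the class is taken up, carry the gap over from M06-2X/def2-TZVP to ωB97M-V/def2-TZVP unchanged and allow 0.6 kcal/mol, which covers eight cases of ten; a single barrier is another matter: its median move, 1.0 kcal/mol, is at least twice the gap's, 0.2 kcal/mol; these numbers are on the change of level alone, not on how true either level is.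

Worked on this pair: a move of 0.3 kcal/mol, within the allowance of 0.6 kcal/mol; and the order stands: the lower barrier is the fluoro member's at M06-2X/def2-TZVP and at ωB97M-V/def2-TZVP.

How often such an estimate holds was counted on some computed cases of the class; for further cases it may hold less often.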